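At the reactant end of the path no bond has started to change, and two molecules of one ketene are present, `CS[CH:8]=[C:2]=O` and `CSC=[C:3]=[O:9]`. The reaction as drawn is `CS[CH:8]=[C:2]=O.CSC=[C:3]=[O:9]>>CS/C=[C:3]1/[C@@H:8](SC)[C:2](=O)[O:9]1`. The step drawn here, read from left to right, is a [2+2] cycloaddition of two ketenes to a 4-alkylidene beta-lactone (the diketene type).

Both reactants have the same constitution: a sulfur atom carrying a methyl group is attached to a carbon with one hydrogen, that carbon is doubly bonded to the central ketene carbon, and the central carbon is doubly bonded to oxygen. The labels tell the two molecules apart by the atoms that react. In one molecule these are C8, the carbon bearing sulfur and hydrogen, and C2, the central ketene carbon. In the other they are C3, the central ketene carbon, and O9, the oxygen attached to it. The reacting bonds as drawn are thus the carbon-carbon double bond C8-C2 of one molecule and the carbon-oxygen double bond C3-O9 of the other. Two new bonds form. C8-C3 joins the sulfur-bearing carbon of one molecule to the central carbon of the other. C2-O9 joins the central carbon of that same molecule to the oxygen of the other. C8-C2 drops to a single bond, and C3-O9 drops to a single bond; each remains as a bond in the product.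

The product, `CS/C=[C:3]1/[C@@H:8](SC)[C:2](=O)[O:9]1`, contains a ring of four atoms, which runs C3, C8, C2, O9 and back to C3. Within this ring, C8 carries a hydrogen and a methylsulfanyl group, so the sulfur stands directly on a reacting atom. C2 carries its own oxygen as a carbonyl group and is bonded to the ring oxygen O9. C3 stays doubly bonded, outside the ring, to the carbon bearing hydrogen and the other methylsulfanyl group, so this sulfur stands one carbon away from a reacting atom. O9 carries no group of its own and is bonded to C2 and C3.

A bond's progress is the share made of its change in Wiberg bond order from end to end of the path; the energies, electronic, in the gas phase, at B3LYP-D3(BJ)/def2-SVP, count from the complex of the two partners. 24.2 kcal/mol is the barrier, -21.0 kcal/mol the reaction energy. The saddle point in numbers: C8-C3 1.80 Å (bond order 0.54) and C2-O9 2.45 Å (bond order 0.10). At the saddle point the two forming bonds have come 33% of their way on the mean; its class, 251 steps computed alike, has a median of 33%, with eight of ten from 26% to 44%: this step lies inside that span. Of these steps the half with a reaction energy of -30.8 kcal/mol or under has its saddle points at a median of 28%, the other half at 39%: in this class the bonds have come less far at the saddle points of the more downhill steps; this step is of the less downhill half. Three classes, computed alike and ordered by their median reaction energies, each with that median and, behind it, the median of how far the bonds have come at its saddle points: a diimide reduction of an alkene, 222 steps: -71.4 kcal/mol, 21%; this step's class, 251 steps: -30.8 kcal/mol, 33%; a [1,7]-sigmatropic hydrogen shift, 67 steps: -3.7 kcal/mol, 49%. Of every 100 steps of this step's class 97 have the bond in C8-C3's place further along at the saddle point, 0 the one in C2-O9's place, and in 3 the two are level or no call can be made; in this step C8-C3 is the further along. Eight of ten or more of the steps of this step's class keep within 11 points of its median; allow for as much on a next step of the class; less far the more downhill that next step is.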